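How much does the barrier of this step depend on the calculation behind it? Let us read the groups off the drawing: `C[C:4]([CH3:8])=[CH:1]/[CH:6]=[N:9]/C1CCC1>>C[C:4](=[CH2:8])/[CH:1]=[CH:6]\[NH:9]C1CCC1`. As drawn, from left to right, this step is a [1,5] sigmatropic shift of hydrogen from a methyl group, cis to the imine carbon and facing the lone pair of nitrogen, to the nitrogen of a 1-azadiene, giving a dienamine. Take the nitrogen end. N9 bears a cyclobutyl group and is double-bonded to C6, which carries one hydrogen. C6 is joined to C1, which also carries one hydrogen, and C1 is double-bonded to C4. C4 bears two methyl groups, and C8 is the carbon of the one that gives up H8. H8-C8 breaks and H8-N9 forms. C8-C4 rises to a double bond, and C1-C6 rises to a double bond. C4-C1 drops to a single bond, and C6-N9 drops to a single bond. In the product, N9 bears the former H8, and C8 is a methylene end on C4. The new C1-C6 double bond is drawn with C4 and N9 cis to each other. On geometries from B3LYP-D3(BJ)/def2-SVP throughout: electronic energies in the gas phase, with barriers from the reactant at its lowest located minimum. +4.2 kcal/mol: by so much this step's barrier moves from B3LYP-D3(BJ)/def2-SVP, 26.9 kcal/mol, to ωB97M-V/def2-TZVP, 31.1 kcal/mol. The moves of 193 steps computed alike in its class have the median +4.1 kcal/mol; the middle eight tenths reach from +3.4 kcal/mol to +4.7 kcal/mol: this step lies inside that span. The barrier at ωB97M-V/def2-TZVP of a next step computed alike is estimated by its barrier at B3LYP-D3(BJ)/def2-SVP with the class's median added, give or take 0.7 kcal/mol: it held in eight of ten or more of these steps. By themselves this step's two barriers differ by 4.2 kcal/mol; the sum with the median is 31.0 kcal/mol, 0.1 kcal/mol the distance left: within the allowance. This step is one of the 193 steps counted.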